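Which atoms of this step change their bonds, and what sits at them on each side of the drawing? In `COc1ccccc1[C:2]([C:3](C)=[CH2:9])=[N+:8]=[N-:6]>>COc1ccccc1[C:2]1=[C:3](C)[CH2:9][N:6]=[N:8]1`, C2 bears an aryl ring with a methoxy group ortho to C2, and it is bonded to C3 and N8, while C3 bears a methyl group and is doubly bonded to the methylene end C9. As drawn, from left to right, this step is a 1,5-electrocyclisation of a vinyldiazo compound to a 3H-pyrazole. The reactant is an open chain: its diazo group runs from C2 through N8 to the terminal N6, with a formal positive charge on N8 and a formal negative charge on N6. The five atoms C9, C3, C2, N8 and N6 lie in a row, with C9 and N6 at the two ends. The product is a neutral five-membered ring of those same atoms, with formal charges on none of them. One bond forms: C9-N6 closes the ring. C9-C3 drops to a single bond, and C3-C2 rises to a double bond. The double bond from C2 to N8 appears as a single bond on the product side, and none of the atoms loses a partner. C9 is now a saturated ring carbon with two hydrogens, bonded to C3 and N6, and the aryl ring and the methyl group stand on the two ring carbons joined by the double bond. All energies are electronic energies in the gas phase; by reaction energy is meant the difference between the reactant and the product, each at its lowest located minimum; both levels are run on one set of geometries, from B3LYP-D3(BJ)/def2-SVP. For this step the calculation gives a reaction energy of -9.9 kcal/mol at B3LYP-D3(BJ)/def2-SVP and of -16.0 kcal/mol at ωB97M-V/def2-TZVP, a shift of -6.1 kcal/mol. For this class (97 counted steps), the same change of level shifts the reaction energy by -6.7 kcal/mol in the median, by -7.8 kcal/mol to -5.7 kcal/mol in eight of ten; this step, one of those counted, lies inside that span. For a further step of this class, take 6.7 kcal/mol off its reaction energy at B3LYP-D3(BJ)/def2-SVP to estimate the one at ωB97M-V/def2-TZVP, give or take 1.1 kcal/mol, as far as that span reaches from the median; the margin tells how well the one level can stand in for the other in this class, not how accurate either is. For this step the rule yields -9.9 kcal/mol less 6.7 kcal/mol, that is -16.6 kcal/mol; the value computed at ωB97M-V/def2-TZVP is -16.0 kcal/mol; the difference, 0.6 kcal/mol, is inside the margin.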